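Start with the two partners as drawn. In `CC(=O)[N-:6]/[N+:7](C)=[N:5]/C(F)(F)F` three nitrogens sit in a row, N6, N7 and N5: N6 carries an acetyl group, N7 a methyl group and N5 a trifluoromethyl group. The alkyne `[CH:2]#[C:9]C(F)(F)F` has a hydrogen on C2 and a trifluoromethyl group on C9. In the second reaction the alkyne is `[CH:2]#[C:9]C(F)F`, with a difluoromethyl group on C9 and the nitrogen partner unchanged. N5-C2 and N6-C9 are the two new bonds, C2-C9 drops to a double bond, and N5-N7 drops to a single bond. The varied group therefore stands directly on an atom that gains a bond, and the whole change is one fluorine swapped for a hydrogen on that group.

What does that one swap do to the barrier? And what happens at the transition state around C9, C2 and the nitrogens they bond to?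

Take the energy of activation. Unless something else is named, an energy here is an electronic energy at ωB97M-V/def2-TZVP on geometries from B3LYP-D3(BJ)/def2-SVP in the gas phase, and a barrier is counted from the separated molecules. In the calculation, from the trifluoromethyl member to the difluoromethyl member the barrier in electronic energy above the separated molecules at ωB97M-V/def2-TZVP//B3LYP-D3(BJ)/def2-SVP in the gas phase goes down by 3.0 kcal/mol, from 12.7 kcal/mol to 9.7 kcal/mol.

Now for the transition states of the two members. By bond order is meant the Wiberg bond order in the IAO basis, by charge the IAO charge, at B3LYP-D3(BJ)/def2-SVP. The group stands on C9, the carbon end of the new N6-C9 bond, and that atom is the one to check next. There, the charge on C9 at the transition state of the trifluoromethyl member, -0.14 e, is more negative than that at the transition state of the difluoromethyl member, -0.05 e. The other carbon, C2, belongs to the new N5-C2 bond, and for this atom the charge on C2 at the transition state of the difluoromethyl member, -0.15 e, is more negative than that at the transition state of the trifluoromethyl member, -0.11 e. Its nitrogen partner is N5, and here the charge on N5 at the transition state of the difluoromethyl member, -0.28 e, is more negative than that at the transition state of the trifluoromethyl member, -0.25 e.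

How far have the two new bonds come on average, and what charge does N6 carry? The computed structures answer with one finding: the two members are about the same in the mean share of their change in bond order that the two forming bonds have made and the charge on N6, all at the transition state.

How evenly do the bonds change across the ring of five reacting atoms? The synchronicity at the transition state of the trifluoromethyl member, 0.82, is smaller than that at the transition state of the difluoromethyl member, 0.93, and at the transition state of the difluoromethyl member, N5-C2 and N6-C9 are about equally far along. Where on the way from partners to ring does each saddle point lie? The transition state is early in both members.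

Both reactions end in a ring product, `CC(=O)N1C(C(F)(F)F)=CN(C(F)(F)F)N1C` and `CC(=O)N1C(C(F)F)=CN(C(F)(F)F)N1C`, and for that end point the reaction energy in electronic energy between the separate, relaxed molecules of the two sides at ωB97M-V/def2-TZVP//B3LYP-D3(BJ)/def2-SVP in the gas phase for the difluoromethyl member, -70.3 kcal/mol, is lower than that for the trifluoromethyl member, -67.3 kcal/mol.

One last look at the two barriers: the barrier in electronic energy above the separated molecules at B3LYP-D3(BJ)/def2-SVP in the gas phase for the trifluoromethyl member, 6.4 kcal/mol, is higher than that for the difluoromethyl member, 3.6 kcal/mol.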